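`C/[CH:5]=[CH:4]\[NH:7][C:3](=O)O`

Read the reactant as drawn, `C/C=[CH:4]\[NH:7][C:3](=O)[OH:8]`. A nitrogen, N7, carries one hydrogen and sits between two carbons: the vinyl carbon C4 of a cis propenyl group and the carboxyl carbon C3, which bears a carbonyl oxygen and the hydroxyl oxygen O8. Next to C4 in the double bond stands C5, the carbon that holds the methyl group.

From this one molecule the data set holds two channels, and in each the reacting atoms form a ring of four at the transition state. In channel 1, `C/C=[CH:4]\[NH:7][C:3](=O)[OH:8]>>C/C=[CH:4]\[OH:8].O=[C:3]=[NH:7]`, C4-O8 forms, while N7-C4 breaks and C3-O8 breaks. The product side is two molecules, `C/C=C\O` and `N=C=O`. In channel 2, `C/[CH:5]=[CH:4]\[NH:7][C:3](=O)O>>[H]/[N:7]=[CH:4]\[C@H:5](C)[C:3](=O)O`, C3-C5 forms and N7-C3 breaks. N7-C4 rises to a double bond, C4-C5 drops to a single bond, and the product is one molecule, `[H]/N=C\[C@H](C)C(=O)O`.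

The forecaster reasoned that the four-membered ring is common to both channels and would cancel between them. For channel 1 it reasoned that a protonated hydroxyl oxygen would be a poor nucleophile for displacing nitrogen at a vinyl carbon. It thought the breaking bond from nitrogen to the vinyl carbon should be a strong one, reinforced by the nitrogen lone pair. For channel 2 the forecaster argued that the carbon beta to nitrogen would be the attacking atom that such an alkene activates. It thought the amide-like bond to be cut should be weakened by the sharing of the nitrogen lone pair with the double bond. The forecaster expected that channel 2 would have the lower barrier by a clear gap.

Now the two saddle points, side by side. In the four-membered ring the calculation gives C4-O8 at 1.71 Å and N7-C4 at 1.89 Å and C3-O8 at 1.60 Å at the transition state of channel 1. For the other ring it gives C3-C5 at 2.02 Å and N7-C3 at 1.53 Å at the transition state of channel 2. A word on terms: by bond order is meant the Wiberg bond order in the IAO basis, at B3LYP-D3(BJ)/def2-SVP on the data set's geometries. On how much of the change is made: the three forming and breaking bonds have made 49% of their change in bond order on average at the transition state of channel 1, and the transition state of channel 1 is central. In the carbon-carbon bond-forming step, the two forming and breaking bonds have made 37% of their change in bond order on average at the transition state of channel 2, and the transition state of channel 2 is early. On how evenly the bonds share the change: the synchronicity at the transition state of channel 2, 0.81, is smaller than that at the transition state of channel 1, 0.92.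

Next the energies, and their convention: barriers are counted from the reactant as the data set optimised it on its own; unless something else is named they are given in electronic energy, in the gas phase, at B3LYP-D3/TZVP. The energies are the RGD1 data set's own, at B3LYP-D3/TZVP; the set assigned each saddle point to its reaction with a trained classifier and reports no path followed from any of them at a DFT level; bond orders and charges are ours, at B3LYP-D3(BJ)/def2-SVP on the data set's geometries. On which barrier is which: the blind forecast that channel 2 would have the lower barrier holds: the barrier in electronic energy at B3LYP-D3/TZVP in the gas phase (above the reactant as the data set optimised it on its own) on channel 2, 69.0 kcal/mol, is lower than that on channel 1, 86.6 kcal/mol. The calculation finds that the barrier in electronic energy at B3LYP-D3/TZVP in the gas phase (above the reactant as the data set optimised it on its own) of channel 2 lies 17.6 kcal/mol below that of channel 1. On the size of that gap: the blind forecast of 14.0 kcal/mol for the gap by which channel 2 would lie below the other, both barriers taken in electronic energy at B3LYP-D3/TZVP in the gas phase (above the reactant as the data set optimised it on its own), came out 3.6 kcal/mol too small. Within the set, channel 2 is favoured over channel 1, of the channels that the data set holds from this reactant. For the two product sides the calculation finds that the reaction energy in electronic energy at B3LYP-D3/TZVP in the gas phase (between the molecules of the two sides, each as the data set optimised it on its own) on channel 2, 9.4 kcal/mol, is lower than that on channel 1, 26.5 kcal/mol.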